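`CO/[CH:2]=[CH:5]/[CH:9]=[CH2:4].N#C[CH:8]=[CH2:7]>>CO[C@H:2]1[CH:5]=[CH:9][CH2:4][CH2:7][C@H:8]1C#N`

`CO/[CH:2]=[CH:5]/[CH:9]=[CH2:4].O=[N+]([O-])[CH:8]=[CH2:7]>>CO[C@@H:2]1[CH:5]=[CH:9][CH2:4][CH2:7][C@@H:8]1[N+](=O)[O-]`

The two reactions drawn here belong to one class: read from left to right, each is a Diels-Alder reaction.

The cyano member and the nitro member start from the same diene, a chain of four carbons running C2, C5, C9, C4. Its double bonds are C5-C2 and C4-C9. A methoxy group sits on C2, and C4 is a bare methylene end. The partner in both is a two-carbon alkene, with C7 as its methylene end and C8 as the carbon that carries a group. In the cyano member that partner is acrylonitrile, with a cyano group on C8. In the nitro member it is nitroethene, with a nitro group on C8. This group is the one change between the two reactions, and it sits directly on a reacting atom, one that gains a bond. Two bonds form in each reaction: C4-C7 and C2-C8. No bond breaks outright. C5-C2, C4-C9 and C7-C8 each drop to a single bond, and C9-C5 rises to a double bond. Each product is a six-membered carbon ring made of C2, C5, C9, C4, C7 and C8, a cyclohexene. The methoxy carbon C2 and the substituted carbon C8 are neighbours in that ring.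

Each structure is the one optimised at B3LYP-D3(BJ)/def2-SVP, whatever the level of its energy; two barriers that lie 1.0 kcal/mol or less apart count as too close to call; the zero of both barriers is the separated molecules; every barrier below is an electronic energy in the gas phase.

The cyano member's barrier stands at 9.8 kcal/mol and the nitro member's at 3.2 kcal/mol at B3LYP-D3(BJ)/def2-SVP: the two lie 6.6 kcal/mol apart, and the nitro member has the lower barrier.

The barriers at ωB97M-V/def2-TZVP are 17.1 kcal/mol for the cyano member and 11.8 kcal/mol for the nitro member: the two lie 5.3 kcal/mol apart, and the nitro member has the lower barrier.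

Going from B3LYP-D3(BJ)/def2-SVP to ωB97M-V/def2-TZVP, the barrier of the cyano member moves by +7.3 kcal/mol, that of the nitro member by +8.6 kcal/mol; the nitro member's barrier less the cyano member's makes a gap of -6.6 kcal/mol before the change and of -5.3 kcal/mol after, a move of 1.3 kcal/mol.

With 3,504 pairs of 3,747 reactions of this class counted, by size, the median move is 6.8 kcal/mol for a barrier and 0.4 kcal/mol for a gap, and eight gaps of ten move by 0.8 kcal/mol or less; 2,050 of the pairs have a gap that is called at B3LYP-D3(BJ)/def2-SVP: at ωB97M-V/def2-TZVP the order is kept in 1,708 of these, turned round in 3 and too close to call in 339; this pair is among those counted.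

When a further pair of the class is taken up, the gap at ωB97M-V/def2-TZVP is estimated as the gap at B3LYP-D3(BJ)/def2-SVP, plus or minus 0.8 kcal/mol in eight cases of ten; a barrier by itself moves by 6.8 kcal/mol in the median, at least twice as far as a gap (0.4 kcal/mol); the 0.8 kcal/mol comes from the spread of the gaps' moves and says nothing of the error of either level.

Here the gap moves by 1.3 kcal/mol, which is beyond the allowance of 0.8 kcal/mol; and the order stands: the lower barrier is the nitro member's at B3LYP-D3(BJ)/def2-SVP and at ωB97M-V/def2-TZVP.

How often such an estimate holds was counted on some computed cases of the class; for further cases it may hold less often.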